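Exam question: trace this step from the reactant end of its path to the product end, and state which bonds change, in what order, and how high the barrier is.

Answer: at the reactant end stand the two partners of the reaction as drawn, `C[S@@:4](=O)C1OCCO1.C[C:7](=[O:3])[O:8][OH:6]>>C[S@@:4](=O)(C1OCCO1)=[O:6].C[C:7]([OH:3])=[O:8]`. As drawn, from left to right, this step is an oxidation of a sulfoxide to a sulfone by a peracid.

The sulfoxide carries a five-membered ring that contains two oxygen atoms. Its sulfur, S4, also bears a methyl group and one oxygen, and the ring joins S4 through the carbon that lies between the two ring oxygens. In the peracid, C7 bears a methyl group, a double bond to O3 and a single bond to O8. O8 is joined to O6, and O6 carries H6. On the product side, O6 stands on S4 as a second doubly bonded oxygen, and the former H6 stands on O3. Two bonds form, S4-O6 and H6-O3. Two bonds break, O6-H6 and O6-O8. Three of these four bonds meet at O6. In the drawing, O8-C7 rises to a double bond and C7-O3 drops to a single bond. The two products are the sulfone `C[S:4](=O)(=[O:6])C1OCCO1` and the acid `C[C:7](=[O:8])[OH:3]`. O6 goes to sulfur, and H6 goes to O3 of the same molecule.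

Barriers are counted from the complex of the two partners; unless something else is named they are given in electronic energy, in the gas phase, at B3LYP-D3(BJ)/def2-SVP. The charges are IAO charges and the bond orders are of Wiberg's kind, in the IAO basis.

Take the bonds S4-O6, H6-O3, O6-H6 and O6-O8: at 1% of the stretch of the path in which the bonds change the electronic energy at B3LYP-D3(BJ)/def2-SVP in the gas phase is 5.4 kcal/mol above the complex of the two partners, with S4-O6 at 2.45 Å (bond order 0.09), H6-O3 at 1.80 Å (0.09), O6-H6 at 0.99 Å (0.76), O6-O8 at 1.48 Å (0.88).

Where does the transition state lie? The transition state comes at 30% of the stretch of the path in which the bonds change. The four forming and breaking bonds have made 20% of their change in bond order at the transition state, on average: by that measure (under 40% early, over 60% late) it is early; where it lies on the way, in per cent of the stretch, is another measure. The step has a barrier of 9.5 kcal/mol in electronic energy above the complex of the two partners at B3LYP-D3(BJ)/def2-SVP in the gas phase. Beside it stands a barrier of 20.5 kcal/mol in electronic energy above the complex of the two partners at ωB97M-V/def2-TZVP//B3LYP-D3(BJ)/def2-SVP in the gas phase.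

Which has come further there, S4-O6 or O6-O8? At the transition state, O6-O8 is further along than S4-O6. Look again at S4-O6 and O6-O8, and at H6 between O6 and O3: at 30% of the stretch of the path in which the bonds change the electronic energy at B3LYP-D3(BJ)/def2-SVP in the gas phase is 9.5 kcal/mol above the complex of the two partners, with S4-O6 at 2.18 Å (bond order 0.30), H6-O3 at 1.74 Å (0.11), O6-H6 at 1.00 Å (0.74), O6-O8 at 1.77 Å (0.54).

At 30% of that stretch the path is not yet at its end: the energy there lies 71.7 kcal/mol above the minimum at the product end of the path. The path has a reaction energy in electronic energy between the minima at the two ends of the path at B3LYP-D3(BJ)/def2-SVP in the gas phase that comes to -62.2 kcal/mol.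

Do the bonds change together or one after the other? Along the path S4-O6 lags behind O6-O8, and along the path O6-H6 lags behind S4-O6. And how do the two bonds of H6 relate to each other? Along the path H6-O3 and O6-H6 change together. Where along the stretch do O6-O8 and S4-O6 make their change? O6-O8 reaches half of its change at 35% of the stretch of the path in which the bonds change, and S4-O6 reaches half of its change at 57% of that stretch. The path has a single stage. A basis as small as def2-SVP describes oxidised sulfur poorly. For steps of this kind the more reliable ωB97M-V/def2-TZVP puts the reaction energy about 14 kcal/mol lower than B3LYP-D3(BJ)/def2-SVP does, which would make it about -76 kcal/mol for this step.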